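Student: In `C[C:3](O)=[O:8].N/[N:6]=[CH:9]/N>>C[C@:3]1(O)[O:8][C@H:9](N)[N:6]1N`, C3-N6 and O8-C9 have to be made while C3-O8 and C9-N6 each lose a bond order: how high is the barrier of this step in two kinds of calculation, and what do I allow for on a next step of its kind?

Tutor: The steps classed with this one are steps that start from two molecules, taken from a public data set and computed anew; they share one pattern of bonds with it: a carbon-nitrogen bond forms, a carbon-oxygen bond forms, a carbon-nitrogen double bond becomes a single bond and a carbon-oxygen double bond becomes a single bond. For the class it counts which bonds change and which of them share an atom, nothing else in the molecules; no member has more than 9 non-hydrogen atoms. Now the step itself. One molecule, `C[C:3](=[O:8])O`, is acetic acid: C3 is its carboxyl carbon, bearing a methyl group and a hydroxyl group and joined to O8 by a double bond. The other molecule, `N/[CH:9]=[N:6]/N`, has C9 and N6 joined by a double bond; C9 bears one hydrogen and an amino group, and N6 bears an amino group of its own. N6 binds to the carboxyl carbon C3, and the carbonyl oxygen O8 binds to C9. C3-O8 drops to a single bond, and C9-N6 drops to a single bond. The product has a new ring of four atoms, C3, O8, C9 and N6 in turn. C3 now bears the methyl group, the hydroxyl group, O8 and N6; C9 bears its hydrogen, its amino group, O8 and N6; N6 bears C3, C9 and its amino group. Both carbons are drawn as stereocentres.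

Barriers from the separated molecules, in electronic energy, in the gas phase, on geometries optimised at B3LYP-D3(BJ)/def2-SVP. -5.7 kcal/mol: by so much this step's barrier moves from B3LYP/def2-SVP, 47.5 kcal/mol, to B3LYP-D3(BJ)/def2-SVP, 41.8 kcal/mol. That move has a median of -4.7 kcal/mol in its class (88 steps computed alike) and runs from -5.9 kcal/mol to -3.9 kcal/mol in eight of ten: this step lies inside that span. For a next step computed alike expect the barrier at B3LYP-D3(BJ)/def2-SVP within 1.2 kcal/mol of its barrier at B3LYP/def2-SVP plus the class's median: eight of ten or more of the counted steps lay inside. Taken as it is, this step's barrier at B3LYP/def2-SVP misses the one at B3LYP-D3(BJ)/def2-SVP by 5.7 kcal/mol; the class's median added gives a sum of 42.8 kcal/mol, 1.0 kcal/mol away: within the allowance. This step belongs to the 88 steps counted.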